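The alkyne `C[C:3]#[C:2]CC` has an ethyl group on C2 and a methyl group on C3. Its partner `C[C:9](C)=[S+:7][O-:6]` has two methyl groups on C9, which is double-bonded to S7, and S7 carries O6. The reaction as drawn is `C[C:9](C)=[S+:7][O-:6].CC[C:2]#[C:3]C>>CC[C:2]1=[C:3](C)[C:9](C)(C)[S:7][O:6]1`. C9-C3 forms and O6-C2 forms across the triple bond, and the product `CC[C:2]1=[C:3](C)[C:9](C)(C)[S:7][O:6]1` holds a five-membered ring of C2, C3, C9, S7 and O6. The second member replaces the ethyl group with a 4-bromophenyl group: `C[C:3]#[C:2]c1ccc(Br)cc1` gives `C[C:3]1=[C:2](c2ccc(Br)cc2)[O:6][S:7][C:9]1(C)C`. The methyl group on C3 and the whole partner stay the same. The group that varies thus sits directly on C2, a reacting atom that takes up the new bond to O6.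

From the structures the forecaster expected C9 to act as the nucleophilic end of the partner, probably mistakenly, as that end is more likely the oxygen, O6. The forecaster reasoned that C9-C3 should run ahead of O6-C2 and that a positive character should develop on C2, though the latter is a mistaken inference, since a nucleophile that bonds first to C3 would make C2 more negative. The forecaster argued that an aryl ring on C2 should spread this character and should lower the accepting orbital of the alkyne. The forecaster thought that the alkyl groups of the ethyl member would offer no such delocalization. The conjugated alkyne should also bend toward the cyclic geometry at a lower distortion cost. The forecaster concluded that the 4-bromophenyl member should have the clearly lower barrier, and it guessed a definite size for the gap.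

In the calculation, barriers are counted from the complex of the two partners; unless something else is named they are given in electronic energy, in the gas phase, at ωB97M-V/def2-TZVP//B3LYP-D3(BJ)/def2-SVP. For the order of the two members, the blind forecast that the 4-bromophenyl member would have the lower barrier does not hold: the barrier in electronic energy above the complex of the two partners at ωB97M-V/def2-TZVP//B3LYP-D3(BJ)/def2-SVP in the gas phase for the ethyl member, 30.4 kcal/mol, is lower than that for the 4-bromophenyl member, 32.7 kcal/mol. Set side by side, the barrier in electronic energy above the complex of the two partners at ωB97M-V/def2-TZVP//B3LYP-D3(BJ)/def2-SVP in the gas phase of the 4-bromophenyl member lies 2.3 kcal/mol above that of the ethyl member. As for the size of the gap, the blind forecast of 3.0 kcal/mol for the gap by which the 4-bromophenyl member would lie below the other, both barriers taken in electronic energy above the complex of the two partners at ωB97M-V/def2-TZVP//B3LYP-D3(BJ)/def2-SVP in the gas phase, came out 5.3 kcal/mol too large.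

At the transition states, attention turns to O6-C2, the bond at the atom that carries the change. In the optimised structures, O6-C2 at the transition state of the 4-bromophenyl member, 2.30 Å, is longer than that bond at the transition state of the ethyl member, 2.14 Å. Throughout, by bond order is meant the Wiberg bond order in the IAO basis, at B3LYP-D3(BJ)/def2-SVP. On this measure, the share of its change in bond order that O6-C2 has made at the transition state of the ethyl member, 28%, is larger than that at the transition state of the 4-bromophenyl member, 22%. The other new bond is C9-C3. Its distances stand as follows in the computed structures: C9-C3 at the transition state of the ethyl member, 2.27 Å, is longer than that bond at the transition state of the 4-bromophenyl member, 2.16 Å. In bond order, C9-C3 stands at 34% of its change in bond order at the transition state of the ethyl member, and C9-C3 stands at 39% of its change in bond order at the transition state of the 4-bromophenyl member. At the transition state of the 4-bromophenyl member, C9-C3 is further along than O6-C2. Along the path, the transition state is early in both members. The calculation closes the path at the products, where the reaction energy in electronic energy between the minima at the two ends of the path at ωB97M-V/def2-TZVP//B3LYP-D3(BJ)/def2-SVP in the gas phase for the ethyl member, -38.4 kcal/mol, and that for the 4-bromophenyl member, -38.5 kcal/mol, are about the same.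

Does the C9-C3 distance go along with the barrier here?

In this pair the lower barrier in electronic energy above the complex of the two partners at ωB97M-V/def2-TZVP//B3LYP-D3(BJ)/def2-SVP in the gas phase goes with the longer C9-C3 distance at the transition state.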